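Which bonds change when this alpha-oxoketene meets this carbonyl compound, and how high is the barrier of the step? In `c1ccc([C:10]([CH:2]=[C:5]=[O:6])=[O:1])cc1.C[C:3](C(F)(F)F)=[O:8]>>C[C@@:3]1(C(F)(F)F)[O:1][C:10](c2ccccc2)=[CH:2][C:5](=[O:6])[O:8]1`, a phenyl group sits on C10, which also bears the carbonyl oxygen O1 and the ketene carbon C2; a methyl group and a trifluoromethyl group sit on C3, the carbonyl carbon of the other molecule. The step drawn here, read from left to right, is a [4+2] cycloaddition of an alpha-oxoketene with a carbonyl compound to a 1,3-dioxin-4-one. The alpha-oxoketene `[O:6]=[C:5]=[CH:2][C:10](=[O:1])c1ccccc1` is an open chain: O1 is double-bonded to C10, C10 is single-bonded to C2, C2 carries one hydrogen and is double-bonded to C5, and C5 is double-bonded to O6. The carbonyl compound `C[C:3](=[O:8])C(F)(F)F` brings the double bond C3-O8, and C3 carries no hydrogen. Two bonds form, and each joins the two molecules: O1-C3 links the benzoyl oxygen to the carbon with the methyl and trifluoromethyl groups, and C5-O8 links the ketene carbon to the oxygen of the carbonyl compound. No bond breaks. O1-C10, C2-C5 and C3-O8 each drop to a single bond, and C10-C2 rises to a double bond. The product `C[C@:3]1(C(F)(F)F)[O:8][C:5](=[O:6])[CH:2]=[C:10](c2ccccc2)[O:1]1` holds a new six-membered ring. That ring runs through O1, C3, O8, C5, C2 and C10. C3 now bears two ring oxygens beside its methyl and trifluoromethyl groups and is a stereocentre as drawn, C10 bears the phenyl group on the new ring double bond, and C5 bears O8 in the ring and O6 as a carbonyl oxygen outside it. Electronic energies in the gas phase, barriers from the complex of the two partners; both levels on geometries from B3LYP-D3(BJ)/def2-SVP. A complex of the two molecules lies 9.6 kcal/mol below them at B3LYP-D3(BJ)/def2-SVP, and the saddle point 4.5 kcal/mol below them: counted from the separated molecules the barrier would be negative, so the barriers here count from the complex. The depth of the complex is no sharp number here: in a double-zeta basis close partners borrow each other's basis functions, and that lowers both the complex and the transition state by a few kcal/mol against the separated molecules. Between B3LYP-D3(BJ)/def2-SVP and B3LYP-D3(BJ)/def2-TZVP this step's barrier moves by +2.4 kcal/mol: from 5.1 kcal/mol to 7.5 kcal/mol. In its class, 248 steps computed alike, the same change comes to +1.7 kcal/mol in the median and to between +0.8 kcal/mol and +2.4 kcal/mol in eight of ten: this step lies at the upper edge of that span. The barrier at B3LYP-D3(BJ)/def2-SVP with the class's median added came within 0.9 kcal/mol of the barrier at B3LYP-D3(BJ)/def2-TZVP in eight of ten or more of these steps: allow for as much on a next step of the class. This step's own sum, 6.8 kcal/mol, misses its barrier at B3LYP-D3(BJ)/def2-TZVP by 0.7 kcal/mol: within the allowance; without the median added the miss is 2.4 kcal/mol; this step is itself among the 248 steps counted.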